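The question: when the triene `C=C/C(=C\C=C/C)OCC` moves a hydrogen from its methyl group along the carbon chain, what barrier does each of the two possible shifts have, and what sets their transition states apart?

Both paths start from the same structure, `CCO/[C:8]([CH:4]=[CH2:3])=[CH:9]/[CH:11]=[CH:2]\[CH3:5]`. Its methyl carbon is C5, and H5 is the hydrogen that moves. From C5 the chain runs through C2, C11 and C9 to C8, which carries the ethoxy group, and on through C4 to C3. Counted from C5, C8 is the fifth carbon and C3 the seventh. Both paths break H5-C5. In both, C5-C2 rises to a double bond, C2-C11 drops to a single bond, C11-C9 rises to a double bond and C9-C8 drops to a single bond.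

The fork lies in the carbon that receives H5. In the one-seven hydrogen shift to EZ-alkenes, drawn as `CCO/[C:8]([CH:4]=[CH2:3])=[CH:9]/[CH:11]=[CH:2]\[CH3:5]>>CCO[C:8](=[CH:4]/[CH3:3])/[CH:9]=[CH:11]\[CH:2]=[CH2:5]`, H5-C3 forms. C8-C4 rises to a double bond and C4-C3 drops to a single bond, and the ethoxy group ends up on a double bond in `C=C/C=C\C(=C/C)OCC`. In the one-five hydrogen shift to Z-alkene, drawn as `C=C/[C:8](OCC)=[CH:9]\[CH:11]=[CH:2]/[CH3:5]>>C=C[C@@H:8](OCC)/[CH:9]=[CH:11]\[CH:2]=[CH2:5]`, H5-C8 forms. C8 now carries four single bonds, the vinyl group C4-C3 stays as drawn, and the product is `C=C/C=C\[C@@H](C=C)OCC`.

Two things are open. How high is each barrier, counted from the shared reactant? And in what do the two transition states differ?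

For the energies, unless the sentence names something else, read every energy as electronic energy at ωB97M-V/def2-TZVP on geometries from B3LYP-D3(BJ)/def2-SVP in the gas phase and every barrier as measured from the reactant at its lowest located minimum. For the description of the bonds and atoms, by bond order is meant the Wiberg bond order in the IAO basis, by charge the IAO charge, at B3LYP-D3(BJ)/def2-SVP.

Now the barriers: going from the one-seven hydrogen shift to EZ-alkenes path to the one-five hydrogen shift to Z-alkene path raises the barrier in electronic energy above the reactant at its lowest located minimum at ωB97M-V/def2-TZVP//B3LYP-D3(BJ)/def2-SVP in the gas phase by 14.0 kcal/mol, from 31.4 kcal/mol to 45.4 kcal/mol. On that gap, the one-seven hydrogen shift to EZ-alkenes path is favoured over the one-five hydrogen shift to Z-alkene path, of the paths computed.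

How do the two products compare with the shared reactant? In the calculation, the reaction energy in electronic energy between the reactant and the product, each at its lowest located minimum at ωB97M-V/def2-TZVP//B3LYP-D3(BJ)/def2-SVP in the gas phase on the one-seven hydrogen shift to EZ-alkenes path, 2.5 kcal/mol, is lower than that on the one-five hydrogen shift to Z-alkene path, 10.3 kcal/mol.

Next, the saddle points. Where on its path does each one lie? Here the transition state is central in both paths. How do the two bonds to H5 stand in the one-seven shift? The calculation finds that at the transition state of the one-seven hydrogen shift to EZ-alkenes path, H5-C5 and H5-C3 are about equally far along. Setting the two paths side by side, the two paths are about the same in the mean share of their change in bond order that the two forming and breaking bonds have made, the charge on C5 and the synchronicity, all at the transition state.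

The differences lie in the charges. What charge does the moving hydrogen carry at each saddle point? In the computed structures, the charge on H5 at the transition state of the one-five hydrogen shift to Z-alkene path, 0.12 e, is more negative than that at the transition state of the one-seven hydrogen shift to EZ-alkenes path, 0.15 e.

What charge stands on the carbon that receives H5? That carbon shows -0.33 e on C3 at the transition state of the one-seven hydrogen shift to EZ-alkenes path, and its counterpart shows 0.13 e on C8 at the transition state of the one-five hydrogen shift to Z-alkene path.

For comparison, the barrier in electronic energy above the reactant at its lowest located minimum at B3LYP-D3(BJ)/def2-SVP in the gas phase on the one-five hydrogen shift to Z-alkene path, 44.2 kcal/mol, is higher than that on the one-seven hydrogen shift to EZ-alkenes path, 25.4 kcal/mol.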